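Start with what sits on the reacting carbons. In `Br[c:9]1[cH:5][cH:3]o[cH:6]1` the ring oxygen is flanked by C3 and C6, and the bromine sits on C9, next to C6. In `CC/[CH:1]=[CH:7]/C=O` C7 bears the aldehyde group and C1 the ethyl group. Going to `CC[C@H:1]1[C@@H:6]2O[C@@H:3]([CH:5]=[C:9]2Br)[C@@H:7]1C=O`, C3-C7 forms and C6-C1 forms. C5-C9 rises to a double bond that still carries the bromine, and C7-C1 drops to a single bond. The reacting atoms form a ring of six at the transition state, which is exo with the enal s-cis.

The forecaster reasoned that the furan would have to give up its ring stabilisation on the way. It thought that this cost should push the barrier above that of an ordinary diene. The bromine was expected to pull electron density out of the diene and add something to the climb. The forecaster argued that the aldehyde should help the alkene, but that the ethyl group on C1 would work against that help. For the reaction energy the forecaster expected a release of energy, kept down by the lost ring stabilisation and by a rigid bicyclic product.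

Before any energy, the convention: the level is ωB97M-V/def2-TZVP//B3LYP-D3(BJ)/def2-SVP in the gas phase and the energies are given in electronic energy, unless something else is named; a barrier is counted from the separated molecules. For this saddle point the calculation finds a 20.6 kcal/mol barrier in electronic energy above the separated molecules at ωB97M-V/def2-TZVP//B3LYP-D3(BJ)/def2-SVP in the gas phase. The blind forecast of 25.0 kcal/mol for the barrier in electronic energy above the separated molecules at ωB97M-V/def2-TZVP//B3LYP-D3(BJ)/def2-SVP in the gas phase was 4.4 kcal/mol too high. The product side comes out with a reaction energy of -13.3 kcal/mol in electronic energy between the separate, relaxed molecules of the two sides at ωB97M-V/def2-TZVP//B3LYP-D3(BJ)/def2-SVP in the gas phase. On that quantity, the blind forecast of -12.0 kcal/mol for the reaction energy in electronic energy between the separate, relaxed molecules of the two sides at ωB97M-V/def2-TZVP//B3LYP-D3(BJ)/def2-SVP in the gas phase was 1.3 kcal/mol too high, which counts as a hit.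

Now the same saddle point in other kinds of energy. As a start, going from electronic energy to electronic energy with zero-point energy at B3LYP-D3(BJ)/def2-SVP in the gas phase raises the barrier, counted from the separated molecules, by 1.4 kcal/mol. The enthalpy of activation is the heat content of the transition state minus that of the starting materials, thermal terms included. Here going from electronic energy to enthalpy at B3LYP-D3(BJ)/def2-SVP in the gas phase moves the barrier, counted from the separated molecules, by 0.8 kcal/mol, which counts as about the same. The free energy is the next stop, and the computed value is a 36.0 kcal/mol barrier in free energy (low modes after Grimme, 1 atm) above the separated molecules at ωB97M-V/def2-TZVP//B3LYP-D3(BJ)/def2-SVP in the gas phase. Changing the standard state leaves a 34.1 kcal/mol barrier in free energy (low modes after Grimme, 1 M) above the separated molecules at ωB97M-V/def2-TZVP//B3LYP-D3(BJ)/def2-SVP in the gas phase.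

The other question is where the count begins. The two partners can form a complex ahead of the saddle point, and from that zero one gets a 23.1 kcal/mol barrier in electronic energy above the complex of the two partners at ωB97M-V/def2-TZVP//B3LYP-D3(BJ)/def2-SVP in the gas phase.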